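Two bonds have to be made in `CO[CH:1]=[C:2]=O.CC(Cl)=[C:3]=[O:4]>>CO[C@H:1]1[C:2](=O)[O:4]/[C:3]1=C(\C)Cl`: C1-C3 and C2-O4. Of the bonds already drawn, C1-C2 drops to a single bond, and C3-O4 drops to a single bond. As drawn, from left to right, this step is a [2+2] cycloaddition of two ketenes to a 4-alkylidene beta-lactone (the diketene type). The product `CO[C@H:1]1[C:2](=O)[O:4]/[C:3]1=C(\C)Cl` carries a four-membered ring. The methoxy group stays on C1, C2 keeps its carbonyl oxygen, and C3 keeps its double bond to the carbon that carries the methyl group and the chlorine, a bond that stands outside the ring. How high is the saddle point between the two ketenes and this product? Is that height one number, or does it depend on the kind of energy and on the level of theory? And what energy separates the two ends of the path?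

A height needs a convention. Unless something else is named, an energy here is an electronic energy at ωB97M-V/def2-TZVP on geometries from B3LYP-D3(BJ)/def2-SVP in the gas phase, and a barrier is counted from the separated molecules. On that footing the step has a barrier of 11.3 kcal/mol in electronic energy above the separated molecules at ωB97M-V/def2-TZVP//B3LYP-D3(BJ)/def2-SVP in the gas phase. The next kind of energy brings in the zero-point energy, and the calculation then has a barrier of 12.4 kcal/mol in electronic energy with zero-point energy above the separated molecules at ωB97M-V/def2-TZVP//B3LYP-D3(BJ)/def2-SVP in the gas phase. For the kind after that, the step shows a barrier of 11.9 kcal/mol in enthalpy above the separated molecules at ωB97M-V/def2-TZVP//B3LYP-D3(BJ)/def2-SVP in the gas phase. On the geometries' own level, going from electronic energy to electronic energy with zero-point energy at B3LYP-D3(BJ)/def2-SVP in the gas phase raises the barrier, counted from the separated molecules, by 1.1 kcal/mol, and going from electronic energy to enthalpy at B3LYP-D3(BJ)/def2-SVP in the gas phase moves the barrier, counted from the separated molecules, by 0.6 kcal/mol, which counts as about the same.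

Free energy comes next, with every vibration harmonic, and the step has a barrier of 25.3 kcal/mol in free energy (harmonic, 1 atm) above the separated molecules at ωB97M-V/def2-TZVP//B3LYP-D3(BJ)/def2-SVP in the gas phase. The geometries' own level offers a parallel: going from electronic energy to free energy (harmonic, 1 atm) at B3LYP-D3(BJ)/def2-SVP in the gas phase raises the barrier, counted from the separated molecules, by 14.0 kcal/mol. In the treatment of low modes after Grimme, the entropy of each vibration lies between that of a harmonic oscillator and that of a free rotor, the softer vibrations standing closer to the rotor, while zero-point energy and enthalpy stay harmonic. This treatment leaves the step with a barrier of 25.8 kcal/mol in free energy (low modes after Grimme, 1 atm) above the separated molecules at ωB97M-V/def2-TZVP//B3LYP-D3(BJ)/def2-SVP in the gas phase. The parallel on the geometries' own level is this: going from electronic energy to free energy (low modes after Grimme, 1 atm) at B3LYP-D3(BJ)/def2-SVP in the gas phase raises the barrier, counted from the separated molecules, by 14.5 kcal/mol. The last choice is the standard state. Harmonic vibrations then give a barrier of 23.4 kcal/mol in free energy (harmonic, 1 M) above the separated molecules at ωB97M-V/def2-TZVP//B3LYP-D3(BJ)/def2-SVP in the gas phase, and the low-mode treatment gives a barrier of 23.9 kcal/mol in free energy (low modes after Grimme, 1 M) above the separated molecules at ωB97M-V/def2-TZVP//B3LYP-D3(BJ)/def2-SVP in the gas phase.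

The same structures can also be taken to other levels of theory. On the geometries optimised at B3LYP-D3(BJ)/def2-SVP, the saddle point's and those of the minima on both sides, the barrier in electronic energy above the separated molecules in the gas phase comes to 7.2 kcal/mol at B3LYP-D3(BJ)/def2-SVP, 10.0 kcal/mol at B3LYP-D3(BJ)/def2-TZVP, 12.0 kcal/mol at M06-2X/def2-TZVP and 11.3 kcal/mol at ωB97M-V/def2-TZVP. One comparison changes the basis set alone: set against B3LYP-D3(BJ)/def2-SVP, B3LYP-D3(BJ)/def2-TZVP//B3LYP-D3(BJ)/def2-SVP raises the barrier, counted from the separated molecules, by 2.8 kcal/mol, both in electronic energy in the gas phase. Another changes functional and basis set: set against B3LYP-D3(BJ)/def2-SVP, M06-2X/def2-TZVP//B3LYP-D3(BJ)/def2-SVP raises the barrier, counted from the separated molecules, by 4.7 kcal/mol, both in electronic energy in the gas phase.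

What remains is where the step leads. The path has a reaction energy in electronic energy between the minima at the two ends of the path at B3LYP-D3(BJ)/def2-SVP in the gas phase that comes to -39.8 kcal/mol. The step has a reaction energy in electronic energy between the minima at the two ends of the path at ωB97M-V/def2-TZVP//B3LYP-D3(BJ)/def2-SVP in the gas phase that comes to -43.0 kcal/mol.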